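In `CC(C)(C)c1ccc(-[c:8]2[n:1][s:6][c:3](=O)[o:2]2)o1>>CC(C)(C)c1ccc([C:8]#[N+:1][S-:6])o1.O=[C:3]=[O:2]` the bonds to be made and broken lie in one ring: C8-O2 and S6-C3 break, and the new multiple bonds are C8-N1 and C3-O2, each between atoms already joined in the reactant. The step drawn here, read from left to right, is a loss of carbon dioxide from a 1,3,4-oxathiazol-2-one to a nitrile sulfide.

The reactant `CC(C)(C)c1ccc(-[c:8]2[n:1][s:6][c:3](=O)[o:2]2)o1` consists of two rings linked by a single bond. The five-membered heterocycle runs C8, N1, S6, C3, O2 and closes from O2 back onto C8. C8 stands between N1 and O2 and carries the furan ring through a carbon next to the furan oxygen; the carbon on the other side of that oxygen bears a tert-butyl group. N1 has no substituent and links C8 to S6. S6 has N1 and C3 as its two neighbours. C3 stands between S6 and O2 and holds an exocyclic carbonyl oxygen, unlabelled in the drawing, so C3 is a carbonyl carbon with sulfur on one side and oxygen on the other. Cutting the two bonds that break divides the ring into two fragments: C8, N1 and S6 stay on the furan, and C3, O2 and the carbonyl oxygen leave as a separate molecule. The nitrogen-sulfur bond stays in place. In `CC(C)(C)c1ccc([C:8]#[N+:1][S-:6])o1` the former ring atoms form an open chain: C8-N1 rises to a triple bond, N1 carries a formal positive charge, and S6, now terminal, carries a formal negative charge. In `O=[C:3]=[O:2]` C3-O2 rises to a double bond, so C3 bears two double bonds to oxygen.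

Electronic energies in the gas phase, barriers from the reactant at its lowest located minimum; both levels on geometries from B3LYP-D3(BJ)/def2-SVP. At B3LYP-D3(BJ)/def2-SVP this step's barrier is 34.7 kcal/mol, at B3LYP-D3(BJ)/def2-TZVP 33.9 kcal/mol: a move by -0.8 kcal/mol. Of its class 170 steps are computed alike: for them that move has a median of -0.6 kcal/mol, and eight of ten lie between -1.0 kcal/mol and -0.3 kcal/mol: this step lies inside that span. For a next step of this class computed alike: add the class's median to the barrier at B3LYP-D3(BJ)/def2-SVP and allow for 0.4 kcal/mol: in eight of ten or more of these steps the sum lay that near the barrier at B3LYP-D3(BJ)/def2-TZVP. For this step the sum is 34.1 kcal/mol and the barrier at B3LYP-D3(BJ)/def2-TZVP 33.9 kcal/mol: 0.2 kcal/mol apart, within the allowance; taken as it is, the barrier at B3LYP-D3(BJ)/def2-SVP misses that at B3LYP-D3(BJ)/def2-TZVP by 0.8 kcal/mol; this step is one of the 170 steps counted. With the geometries unchanged, a better level, ωB97M-V/def2-TZVP, gives this step a barrier of 42.1 kcal/mol.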